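`CC(=O)/[CH:8]=[N+:2](/C)[O-:7].CC[C:3](C)=[CH2:4]>>CC[C@:3]1(C)[O:7][N:2](C)[C@@H:8](C(C)=O)[CH2:4]1`

`CC(=O)/[CH:8]=[N+:2](/C)[O-:7].CO[C:3](C)=[CH2:4]>>CO[C@@:3]1(C)[O:7][N:2](C)[C@H:8](C(C)=O)[CH2:4]1`

The two reactions shown share their class: either one, taken from left to right as drawn, is a 1,3-dipolar cycloaddition of a nitrone to an alkene.

One group is exchanged between the two reactions: the ethyl member has an ethyl group on C3, and the methoxy member has a methoxy group on that atom. The left-hand side of each reaction holds two separate molecules. One of them, shared by both members, is a nitrone in which C8 is double-bonded to N2; N2 also carries O7 and a methyl group, and C8 carries an acetyl group. N2 bears a formal positive charge and O7 a formal negative charge. The other molecule is the alkene, whose terminal methylene carbon C4 is double-bonded to C3, and C3 also bears a methyl group. The right-hand side of each reaction holds one neutral molecule, a five-membered ring running through O7, N2, C8, C4 and C3. Two new bonds stand there, C8-C4 and O7-C3. C8-N2 drops to a single bond, C4-C3 drops to a single bond, and the formal charges on N2 and O7 are gone. On each side the exchanged group sits directly on C3, an atom whose bonds change. In the methoxy member the group is attached through its oxygen, and in the product C3 is bonded to this oxygen and to O7; in the ethyl member the group is attached through its methylene carbon.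

Right-hand side less left-hand side, taken between the separate, relaxed molecules of the two sides: that is either member's reaction energy; the same structures, those optimised at B3LYP-D3(BJ)/def2-SVP, are used at both levels; two reaction energies within 1.0 kcal/mol of each other are too close to call; otherwise the more negative one is named as the lower; only the level changes; the reaction energies stay electronic and in the gas phase.

For the reaction energy at B3LYP-D3(BJ)/def2-SVP the calculation returns -29.6 kcal/mol for the ethyl member and -31.3 kcal/mol for the methoxy member; the difference comes to 1.7 kcal/mol, and the lower value belongs to the methoxy member.

At ωB97M-V/def2-TZVP the reaction energy of the ethyl member is -35.4 kcal/mol and that of the methoxy member -37.3 kcal/mol: the methoxy member is lower in reaction energy by 1.9 kcal/mol.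

Run the methoxy member's reaction forwards and the ethyl member's backwards, on paper: the energy of that exchange is the methoxy member's reaction energy less the ethyl member's.

Putting ωB97M-V/def2-TZVP in place of B3LYP-D3(BJ)/def2-SVP shifts the ethyl member's reaction energy by -5.8 kcal/mol and the methoxy member's by -6.0 kcal/mol; the difference between the two changes by 0.2 kcal/mol, from -1.7 kcal/mol to -1.9 kcal/mol.

Within the class (534 counted pairs from 643 reactions), a reaction energy shifts by 3.7 kcal/mol in the median, a difference by 0.8 kcal/mol (sizes only); eight in ten differences change by 1.6 kcal/mol at most; for the 385 pairs that can be ranked at B3LYP-D3(BJ)/def2-SVP, the ranking at ωB97M-V/def2-TZVP is the same in 341, reversed in 1 and too close to call in 43; this pair was itself counted for the class.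

If a further pair from the class is to be judged, estimate the difference at ωB97M-V/def2-TZVP by the one at B3LYP-D3(BJ)/def2-SVP; eight times out of ten the two lie within 1.6 kcal/mol; the lower member stays the lower in 341 of 385 pairs that can be ranked; single reaction energies are shifted at least twice as much, 3.7 kcal/mol against 0.8 kcal/mol in the median; the counts compare one setting with the other and give no verdict on either level.

The rule, applied to this pair, misses by 0.2 kcal/mol, within the 1.6 kcal/mol allowed; the methoxy member stays the lower member, at B3LYP-D3(BJ)/def2-SVP and at ωB97M-V/def2-TZVP.

How often such an estimate holds was counted on some computed cases of the class; for further cases it may hold less often.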